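The bonds to make and break can be read from `C[N+:8](=[CH2:7])[CH-:6][C:3](C(F)(F)F)=[C:10](C)[CH3:4]>>C[N:8]([CH3:7])/[CH:6]=[C:3](/C(F)(F)F)[C:10](C)=[CH2:4]`: H4-C7 forms and H4-C4 breaks. As drawn, from left to right, this step is a [1,6] shift of hydrogen from a methyl group, cis to the dipole on the far carbon of the vinyl group, to the methylene end of a vinyl azomethine ylide, giving an N-methyl-1-aminodiene. A chemist drawing the arrows has more to account for than the moving hydrogen. C4-C10 rises to a double bond, C3-C6 rises to a double bond, C10-C3 drops to a single bond and N8-C7 drops to a single bond. The reactant carries a formal plus charge on N8 and a formal minus charge on C6, and the product carries neither. The trifluoromethyl group stays on C3 throughout.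

Three practical questions are open. How high is the barrier for carrying H4 from C4 to C7? How much energy comes out between reactant and product? And how far do those two numbers differ when the same structures are taken to another level?

The saddle point and the minima on both sides were optimised at B3LYP-D3(BJ)/def2-SVP, and every other level in this account is a single point on those geometries. The level is B3LYP-D3(BJ)/def2-SVP in the gas phase, the energies are given in electronic energy and a barrier is counted from the reactant at its lowest located minimum, unless something else is named. The calculation gives a barrier of 2.9 kcal/mol in electronic energy above the reactant at its lowest located minimum at B3LYP-D3(BJ)/def2-SVP in the gas phase. For the reaction itself, the figure is a reaction energy of -24.7 kcal/mol in electronic energy between the reactant and the product, each at its lowest located minimum at B3LYP-D3(BJ)/def2-SVP in the gas phase.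

The first single point keeps the functional and changes the basis set. It delivers a barrier of 4.8 kcal/mol in electronic energy above the reactant at its lowest located minimum at B3LYP-D3(BJ)/def2-TZVP//B3LYP-D3(BJ)/def2-SVP in the gas phase. Going from B3LYP-D3(BJ)/def2-SVP to B3LYP-D3(BJ)/def2-TZVP//B3LYP-D3(BJ)/def2-SVP, in electronic energy in the gas phase, raises the barrier, counted from the reactant at its lowest located minimum, by 1.9 kcal/mol. The reaction itself stands at a reaction energy of -24.2 kcal/mol in electronic energy between the reactant and the product, each at its lowest located minimum at B3LYP-D3(BJ)/def2-TZVP//B3LYP-D3(BJ)/def2-SVP in the gas phase.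

Now comes a second functional, taken with two basis sets. One of them yields a barrier of 4.7 kcal/mol in electronic energy above the reactant at its lowest located minimum at ωB97X-D/6-311+G(d,p)//B3LYP-D3(BJ)/def2-SVP in the gas phase. Going from B3LYP-D3(BJ)/def2-SVP to ωB97X-D/6-311+G(d,p)//B3LYP-D3(BJ)/def2-SVP, in electronic energy in the gas phase, raises the barrier, counted from the reactant at its lowest located minimum, by 1.8 kcal/mol. Its figure for the reaction is a reaction energy of -28.0 kcal/mol in electronic energy between the reactant and the product, each at its lowest located minimum at ωB97X-D/6-311+G(d,p)//B3LYP-D3(BJ)/def2-SVP in the gas phase. The other basis set yields a barrier of 5.1 kcal/mol in electronic energy above the reactant at its lowest located minimum at ωB97X-D/def2-TZVP//B3LYP-D3(BJ)/def2-SVP in the gas phase. Going from B3LYP-D3(BJ)/def2-SVP to ωB97X-D/def2-TZVP//B3LYP-D3(BJ)/def2-SVP, in electronic energy in the gas phase, raises the barrier, counted from the reactant at its lowest located minimum, by 2.2 kcal/mol. The reaction there stands at a reaction energy of -27.6 kcal/mol in electronic energy between the reactant and the product, each at its lowest located minimum at ωB97X-D/def2-TZVP//B3LYP-D3(BJ)/def2-SVP in the gas phase.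

A third functional closes the round, with a barrier of 5.7 kcal/mol in electronic energy above the reactant at its lowest located minimum at M06-2X/def2-TZVP//B3LYP-D3(BJ)/def2-SVP in the gas phase. Going from B3LYP-D3(BJ)/def2-SVP to M06-2X/def2-TZVP//B3LYP-D3(BJ)/def2-SVP, in electronic energy in the gas phase, raises the barrier, counted from the reactant at its lowest located minimum, by 2.8 kcal/mol. Its figure for the reaction is a reaction energy of -27.1 kcal/mol in electronic energy between the reactant and the product, each at its lowest located minimum at M06-2X/def2-TZVP//B3LYP-D3(BJ)/def2-SVP in the gas phase.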